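`c1cc(-c2cn([C@H]3CCCC[C:8]3=[O:2])nn2)cs1.[FeH2:6]<-1<-2(<-[C-]#[O+])<-[P](C)(CC[NH:1]1CC[P:4]2(C)C)C`

I start with what stays put. Every ligand other than H6a stays on Fe6. The thiophene stays joined to the triazole, and the triazole stays joined to the ring carbon beside C8. Now the step itself.

`c1cc(-c2cn([C@H]3CCCC[C:8]3=[O:2])nn2)cs1.[FeH2:6]<-1<-2(<-[C-]#[O+])<-[P](C)(CC[NH:1]1CC[P:4]2(C)C)C>>[FeH+:6]<-1<-2(<-[NH:1](CC[P:4]1(C)C)CC[P]2(C)C)<-[C-]#[O+].c1cc(-c2cn([C@H]3CCCC[C@@H:8]3[O-:2])nn2)cs1`

The ligands on Fe6 at the start include carbon monoxide and an amine pincer with two dimethylphosphino arms. I go round the metal. Fe6 carries H6a and H6b as hydrides. N1 carries H1, and ethane bridges join N1 to each phosphorus. On the other partner, C8 sits in the cyclohexanone ring and carries the ketone oxygen O2. At the start the two drawn molecules lie together as one complex. The step is a hydride transfer from iron to a carbonyl carbon, which gives an ion pair. As drawn, C8-H6a forms, and Fe6-H6a breaks. O2 ends as an alkoxide oxygen on C8, and Fe6 ends in a cation. The energies and geometries were obtained with OrbMol v2 (a neural network potential). The complex was taken as a singlet throughout.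

The forecaster was given the drawing, the kind of step, the method and a note on the starting form, and no number. The forecaster took the metal as low-spin iron under a strong-field set of ligands. It took H6a to sit opposite H6b, with each hydride pushing against the other, which weakened Fe6-H6a and made H6a strongly hydridic. It judged that the electron-rich phosphine arms added to that push and that the carbonyl ligand withdrew only a little. On the ketone side, it reasoned that the electron-withdrawing triazole made C8 more electrophilic and that the ring and the methyl groups on phosphorus left the approach open. The main contact it looked to was the hydrogen bond from N1-H1 to O2, which grew as charge built on O2 and held the alkoxide near the cation in the gas phase, where separating charge is costly. The forecaster reasoned that this contact moved its saddle point somewhat later than the hydride alone suggested. It counted the barrier from a minimum that probably already held the ketone at N1-H1, so this contact took little off the barrier, and it settled on a modest barrier with an early to middling transfer.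

Now the calculation. No bond lengths are given for the start and the end, as too few were checked. I go to the moving hydrogen first. At the transition state C8-H6a reads 1.72 Å, and at the transition state Fe6-H6a reads 1.65 Å. On C8-H6a at the transition state the forecaster gave 1.70 Å, which is 0.02 Å too short. The forecast of 1.66 Å for Fe6-H6a in the transition structure proved 0.01 Å too long. Then the contact on the ketone oxygen. O2···H1 comes to 2.20 Å at the saddle point. N1-H1 is 1.02 Å in the transition state. O2-C8 is 1.24 Å in the transition structure. I check the frame on the metal too. Fe6-H6b measures 1.54 Å at the saddle point, and Fe6-N1 reads 2.07 Å at the transition state. Fe6-P4 is 2.19 Å in the transition state. I follow the hydrogens to the finish. Though it is not drawn, at the end H6a is still held by Fe6 as well. H1 stays on N1, and at the end it holds O2 in an ion pair, and its own move was not followed.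

OrbMol v2 approximates ωB97M-V/def2-TZVPD; a small network taught at that level on similar steps corrected its electronic energies. I turn to the energies now. Gas-phase electronic energy is meant, counted from the first minimum. The path climbs to a saddle point 6.4 kcal/mol above the start. Only one starting arrangement and conformer of the partners was followed. For the barrier the guess was 10.0 kcal/mol, 3.6 kcal/mol too high. The end minus the start is 0.6 kcal/mol, too little to call one the lower. The electronic energies include no zero-point energy, and a hydrogen moves in this step.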